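Start with what sits on the reacting atoms in `CC[C:3]#[N+:9][CH2-:5].C[C:8]#[C:6]C(F)(F)F>>CC[C:3]1=[N:9][CH2:5][C:6](C(F)(F)F)=[C:8]1C`. C3 carries an ethyl group and is joined by a triple bond to N9, which bears the formal positive charge. N9 is joined to C5, a methylene carbon with the formal negative charge. On the other partner, C8 carries a methyl group and C6 a trifluoromethyl group. Two bonds must form: C3-C8 joins the carbon with the ethyl group to the carbon with the methyl group, and C5-C6 joins the methylene carbon to the carbon with the trifluoromethyl group. The product as drawn holds a five-membered ring, and C8-C6 and C3-N9, drawn triple in the starting material, are drawn double there.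

As drawn, from left to right, this step is a 1,3-dipolar cycloaddition of a nitrile ylide to an alkyne.

The saddle point and the minima on both sides were optimised at B3LYP-D3(BJ)/def2-SVP in the gas phase. The levels ωB97X-D/def2-SVP and ωB97M-V/def2-TZVP are single points on those structures. Anyone planning a reaction reads a barrier as one number, yet each barrier belongs to a level. How high is it at the level of the geometry? What do the other two levels give for this saddle point? Unless something else is named, an energy here is an electronic energy at B3LYP-D3(BJ)/def2-SVP in the gas phase and a barrier is counted from the complex of the two partners.

The calculation gives a 6.5 kcal/mol barrier in electronic energy above the complex of the two partners at B3LYP-D3(BJ)/def2-SVP in the gas phase. The next single point comes out with an 8.1 kcal/mol barrier in electronic energy above the complex of the two partners at ωB97X-D/def2-SVP//B3LYP-D3(BJ)/def2-SVP in the gas phase. The remaining one has a 7.7 kcal/mol barrier in electronic energy above the complex of the two partners at ωB97M-V/def2-TZVP//B3LYP-D3(BJ)/def2-SVP in the gas phase.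

Now the whole step, from one end to the other. The optimisation level yields a reaction energy that comes to -91.1 kcal/mol in electronic energy between the minima at the two ends of the path at B3LYP-D3(BJ)/def2-SVP in the gas phase. On the same minima, one single point yields a reaction energy that comes to -99.7 kcal/mol in electronic energy between the minima at the two ends of the path at ωB97X-D/def2-SVP//B3LYP-D3(BJ)/def2-SVP in the gas phase. The other yields a reaction energy that comes to -95.9 kcal/mol in electronic energy between the minima at the two ends of the path at ωB97M-V/def2-TZVP//B3LYP-D3(BJ)/def2-SVP in the gas phase.

How far apart do the barriers stand, taking the levels in the same order? From B3LYP-D3(BJ)/def2-SVP to ωB97X-D/def2-SVP//B3LYP-D3(BJ)/def2-SVP the barrier, counted from the complex of the two partners, rises by 1.6 kcal/mol; both barriers are in electronic energy in the gas phase. For the remaining level, from B3LYP-D3(BJ)/def2-SVP to ωB97M-V/def2-TZVP//B3LYP-D3(BJ)/def2-SVP the barrier, counted from the complex of the two partners, rises by 1.2 kcal/mol; both barriers are in electronic energy in the gas phase.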